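Before anything is computed, what does the drawing itself say? The nitrone `CC(=O)/[CH:4]=[N+:3](/C)[O-:9]` carries an acetyl group on C4 and a methyl group on N3, and O9 bears the formal negative charge. The alkyne `C[Si](C)(C)[C:8]#[CH:5]` has a trimethylsilyl group on C8 and a hydrogen on C5. N3 stands next to both C4 and O9, and these two atoms are the ends that can take up the alkyne.

Which atoms can pair with which? There are two answers, and the drawing alone cannot choose between them. One way is `CC(=O)/[CH:4]=[N+:3](/C)[O-:9].C[Si](C)(C)[C:8]#[CH:5]>>CC(=O)[C@@H:4]1[N:3](C)[O:9][C:8]([Si](C)(C)C)=[CH:5]1`: C4-C5 forms and O9-C8 forms, and this is the substituted carbon at oxygen path. The other way is `CC(=O)/[CH:4]=[N+:3](/C)[O-:9].C[Si](C)(C)[C:8]#[CH:5]>>CC(=O)[C@H:4]1[N:3](C)[O:9][CH:5]=[C:8]1[Si](C)(C)C`: C4-C8 forms and O9-C5 forms, and this is the substituted carbon at carbon path. Each way closes a five-membered ring, and on each C4-N3 drops to a single bond and C5-C8 drops from a triple to a double bond. In `CC(=O)[C@H:4]1[CH:5]=[C:8]([Si](C)(C)C)[O:9][N:3]1C` the silyl group stands on the ring carbon bonded to O9; in `CC(=O)[C@@H:4]1[C:8]([Si](C)(C)C)=[CH:5][O:9][N:3]1C` it stands on the ring carbon bonded to C4.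

What could be argued from the structures alone? The forecaster reasoned that the acetyl group would pull density out of C4-N3 and lower the empty orbital of the nitrone. That orbital was thought to have its largest lobe on C4. The forecaster assumed that the silyl group would place the larger lobe of the filled alkyne orbital on C5. Large lobe meeting large lobe should join C4 to C5 and leave O9 to close onto C8. The forecaster argued that the silyl-bearing C8 would have to come in near the nitrogen methyl group at C4, and that the slender O9 would accept it readily. The forecaster expected that the substituted carbon at oxygen path would have the lower barrier.

Here the level is ωB97M-V/def2-TZVP//B3LYP-D3(BJ)/def2-SVP in the gas phase, energies are told in electronic energy and a barrier is measured from the separated molecules, save where something else is named. The blind forecast that the substituted carbon at oxygen path would have the lower barrier does not hold: the barrier in electronic energy above the separated molecules at ωB97M-V/def2-TZVP//B3LYP-D3(BJ)/def2-SVP in the gas phase on the substituted carbon at carbon path, 9.4 kcal/mol, and that on the substituted carbon at oxygen path, 9.6 kcal/mol, are about the same.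

What do the two saddle points behind these barriers look like? At each the reacting atoms form a ring of five atoms, and the carbonyl group on C4 is s-trans. One optimised structure has lengths of 2.03 Å for C4-C5 and 2.24 Å for O9-C8 at the transition state of the substituted carbon at oxygen path. The other has lengths of 2.26 Å for C4-C8 and 1.99 Å for O9-C5 at the transition state of the substituted carbon at carbon path.

How far apart do the two barriers stand, once set side by side? The barrier in electronic energy above the separated molecules at ωB97M-V/def2-TZVP//B3LYP-D3(BJ)/def2-SVP in the gas phase of the substituted carbon at oxygen path and that of the substituted carbon at carbon path lie 0.2 kcal/mol apart, which counts as about the same. The substituted carbon at carbon path and the substituted carbon at oxygen path lie too close to name a winner.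

What can be told about the two saddle points beyond their lengths? A length gives no share of a bond's change, and for that the bond orders must be asked. Bond orders are Wiberg bond orders in the IAO basis, at B3LYP-D3(BJ)/def2-SVP. Now the forming bonds: the mean share of their change in bond order that the two forming bonds have made at the transition state of the substituted carbon at carbon path, 33%, and that at the transition state of the substituted carbon at oxygen path, 35%, are about the same. Where does that place each saddle point on its path? The transition state is early in both paths.

A mean can hide an uneven pair, so how evenly do the two forming bonds share the change on each path? The synchronicity at the transition state of the substituted carbon at oxygen path, 0.79, is smaller than that at the transition state of the substituted carbon at carbon path, 0.95. And the pair on one path taken alone? At the transition state of the substituted carbon at carbon path, O9-C5 and C4-C8 are about equally far along.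

Does anything separate the paths once the rings are closed? The reaction energy in electronic energy between the separate, relaxed molecules of the two sides at ωB97M-V/def2-TZVP//B3LYP-D3(BJ)/def2-SVP in the gas phase on the substituted carbon at carbon path, -46.4 kcal/mol, is lower than that on the substituted carbon at oxygen path, -44.0 kcal/mol.

One check remains: what do the barriers look like with the method that supplied the geometries? The barrier in electronic energy above the separated molecules at B3LYP-D3(BJ)/def2-SVP in the gas phase on the substituted carbon at carbon path, 4.2 kcal/mol, and that on the substituted carbon at oxygen path, 4.9 kcal/mol, are about the same.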